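How high is the barrier of this step, when one saddle point can be quoted as several different numbers?

It is best answered from the structures, starting with the groups on the reacting atoms: `C/[N+:7]([O-:9])=[CH:8]/C1CC1.c1cc([C:5]#[CH:6])co1>>C[N:7]1[O:9][CH:6]=[C:5](c2ccoc2)[C@@H:8]1C1CC1`. In the left partner, N7 carries a methyl group and a formal positive charge, O9 is bonded to N7 and carries a formal negative charge, and C8 bears a cyclopropyl ring and one hydrogen. In the right partner, C5 bears a furan ring and C6 bears one hydrogen. As drawn, from left to right, this step is a 1,3-dipolar cycloaddition of a nitrone to an alkyne. Two bonds form, C8-C5 and O9-C6. C8-N7 drops to a single bond, and C5-C6 drops to a double bond. The product carries a new ring of five atoms, with the furan ring on one of its carbons and the cyclopropyl ring on the next.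

The questions are plain. How high does the saddle point lie? From which starting point is that height counted? How does the figure move with the level of theory, and with the medium?

We need a convention before any figure: the level is ωB97M-V/def2-TZVP//B3LYP-D3(BJ)/def2-SVP in the gas phase, the energies are given in electronic energy and a barrier is counted from the separated molecules, unless something else is named. Counted that way, the calculation finds a 14.0 kcal/mol barrier in electronic energy above the separated molecules at ωB97M-V/def2-TZVP//B3LYP-D3(BJ)/def2-SVP in the gas phase.

Now the starting point. A second count of the same climb comes to a 20.5 kcal/mol barrier in electronic energy above the complex of the two partners at ωB97M-V/def2-TZVP//B3LYP-D3(BJ)/def2-SVP in the gas phase. How far apart do the two zeros lie? Counted from the complex of the two partners the barrier in electronic energy at B3LYP-D3(BJ)/def2-SVP in the gas phase is 8.4 kcal/mol higher than counted from the separated molecules. One caution: in a basis of this size each partner borrows the other's basis functions once the two are close, which lowers the complex and the transition state by a few kcal/mol against the separated molecules (basis-set superposition).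

Next comes the level of theory, with the geometries held fixed. On the geometries optimised at B3LYP-D3(BJ)/def2-SVP, the saddle point's and those of the minima on both sides, the barrier in electronic energy above the separated molecules in the gas phase comes to 9.5 kcal/mol at B3LYP-D3(BJ)/def2-SVP, 15.9 kcal/mol at M06-2X/def2-TZVP, 16.7 kcal/mol at ωB97X-D/def2-TZVP and 14.0 kcal/mol at ωB97M-V/def2-TZVP. Take the first of these as the reference, the level on which the geometries were optimised. For the first comparison, from B3LYP-D3(BJ)/def2-SVP to M06-2X/def2-TZVP//B3LYP-D3(BJ)/def2-SVP the barrier, counted from the separated molecules, rises by 6.4 kcal/mol; both barriers are in electronic energy in the gas phase. For the next, from B3LYP-D3(BJ)/def2-SVP to ωB97X-D/def2-TZVP//B3LYP-D3(BJ)/def2-SVP the barrier, counted from the separated molecules, rises by 7.2 kcal/mol; both barriers are in electronic energy in the gas phase.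

Last comes the medium, with two solvents and two continuum models for each. To begin with, going from the gas phase to a conductor-like polarizable continuum model of toluene at B3LYP-D3(BJ)/def2-SVP, in electronic energy, raises the barrier, counted from the separated molecules, by 2.1 kcal/mol. For the other model of the same solvent, going from the gas phase to the SMD (solvation model based on density) continuum model of toluene at B3LYP-D3(BJ)/def2-SVP, in electronic energy, raises the barrier, counted from the separated molecules, by 2.4 kcal/mol. Turning to the second solvent, going from the gas phase to a conductor-like polarizable continuum model of acetonitrile at B3LYP-D3(BJ)/def2-SVP, in electronic energy, raises the barrier, counted from the separated molecules, by 3.8 kcal/mol. The remaining model completes the set: going from the gas phase to the SMD (solvation model based on density) continuum model of acetonitrile at B3LYP-D3(BJ)/def2-SVP, in electronic energy, raises the barrier, counted from the separated molecules, by 3.2 kcal/mol.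

Where does the step lead once the ring has closed? The step has a reaction energy of -39.8 kcal/mol in electronic energy between the minima at the two ends of the path at B3LYP-D3(BJ)/def2-SVP in the gas phase. The step shows a reaction energy of -42.2 kcal/mol in electronic energy between the minima at the two ends of the path at ωB97M-V/def2-TZVP//B3LYP-D3(BJ)/def2-SVP in the gas phase.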